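The one bond that has to break in `CCC(=O)[N:6]1[CH:3]=[CH:2][CH2:5]1>>CCC(=O)/[N:6]=[CH:3]/[CH:2]=[CH2:5]` is N6-C5, and none has to form. The ring of the reactant has four atoms, N6, C3, C2 and C5, and the acyl group stands on N6. The step drawn here, read from left to right, is a ring opening of N-acyl-2-azetines to N-acyl-1-azadienes. In the same step, as drawn, N6-C3 rises to a double bond, C2-C5 rises to a double bond, and C3-C2 drops to a single bond.

Two questions stand open. How high is the saddle point between the ring and the open chain? And when one saddle point can be quoted in several kinds of energy and from more than one zero, which number does the word barrier refer to?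

The setting, unless another is named: electronic energy, ωB97M-V/def2-TZVP//B3LYP-D3(BJ)/def2-SVP, the gas phase, with a barrier measured from the reactant at its lowest located minimum. The ring opening meets a barrier that comes to 37.0 kcal/mol in electronic energy above the reactant at its lowest located minimum at ωB97M-V/def2-TZVP//B3LYP-D3(BJ)/def2-SVP in the gas phase.

The bare electronic energy is where a sequence of kinds of energy begins. Zero-point energy comes first, with a barrier that comes to 35.2 kcal/mol in electronic energy with zero-point energy above the reactant at its lowest located minimum at ωB97M-V/def2-TZVP//B3LYP-D3(BJ)/def2-SVP in the gas phase. Enthalpy is next, with a barrier that comes to 35.1 kcal/mol in enthalpy above the reactant at its lowest located minimum at ωB97M-V/def2-TZVP//B3LYP-D3(BJ)/def2-SVP in the gas phase. Free energy in the harmonic treatment shows a barrier that comes to 35.1 kcal/mol in free energy (harmonic, 1 atm) above the reactant at its lowest located minimum at ωB97M-V/def2-TZVP//B3LYP-D3(BJ)/def2-SVP in the gas phase. With the low modes treated after Grimme, free energy shows a barrier that comes to 35.1 kcal/mol in free energy (low modes after Grimme, 1 atm) above the reactant at its lowest located minimum at ωB97M-V/def2-TZVP//B3LYP-D3(BJ)/def2-SVP in the gas phase. A standard state names the pressure or concentration of reference at which each dissolved species enters a free energy. On the concentration scale, the harmonic treatment shows a barrier that comes to 35.1 kcal/mol in free energy (harmonic, 1 M) above the reactant at its lowest located minimum at ωB97M-V/def2-TZVP//B3LYP-D3(BJ)/def2-SVP in the gas phase. The Grimme treatment on that scale shows a barrier that comes to 35.1 kcal/mol in free energy (low modes after Grimme, 1 M) above the reactant at its lowest located minimum at ωB97M-V/def2-TZVP//B3LYP-D3(BJ)/def2-SVP in the gas phase.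

From where is the barrier counted? The barriers so far stand on one zero, named with each of them. The minimum at the reactant end of the path is a starting point of its own, and from it the step meets a barrier that comes to 37.0 kcal/mol in electronic energy above the minimum at the reactant end of the path at ωB97M-V/def2-TZVP//B3LYP-D3(BJ)/def2-SVP in the gas phase.

Where the path leads is the last question. The step shows a -10.3 kcal/mol reaction energy in electronic energy between the minima at the two ends of the path at ωB97M-V/def2-TZVP//B3LYP-D3(BJ)/def2-SVP in the gas phase. The path shows a -10.9 kcal/mol reaction energy in electronic energy between the minima at the two ends of the path at B3LYP-D3(BJ)/def2-SVP in the gas phase.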